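Here is the reaction as drawn, with the reacting atoms labelled: `Fc1cc(F)cc([C:9]2=[C:6](Cl)[C:3](=[O:8])[C:10](=[O:5])[O:4]2)c1>>[O+:5]#[C-:10].Fc1cc(F)cc([C:9](=[O:4])[C:6](Cl)=[C:3]=[O:8])c1`. Start on the left and see what sits on those atoms. C9 carries the aryl group, a phenyl ring with two fluorines, each meta to the point of attachment. Its neighbour C6 carries the chlorine, and these two carbons share the ring's carbon-carbon double bond. C3 is a ketone carbon bearing O8. C10 is a carbonyl carbon bearing O5, and it is also bonded to the ring oxygen O4, which makes it the carbonyl of a cyclic ester. The ring is five-membered: O4, C10, C3, C6, C9. The two carbonyl carbons, C3 and C10, are directly bonded to each other.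

Now the right side. C10 and O5 have gone off as carbon monoxide, `[C-:10]#[O+:5]`. What remains is an open chain, `[O:8]=[C:3]=[C:6](Cl)[C:9](=[O:4])c1cc(F)cc(F)c1`: an aryl ketone at C9 with O4 as its oxygen, joined through the chlorine-bearing C6 to a ketene end at C3. So C10 has to give up both of its links to the ring: O4-C10 breaks, and C10-C3 breaks. Those are the two bonds that break, and no bond forms between atoms that were apart. C10-O5 ends as the triple bond of carbon monoxide. O4 stays on C9, and O4-C9 rises to a double bond. C6-C9 drops to a single bond. C3-C6 rises to a double bond. O8 is drawn doubly bonded to C3 on both sides of the arrow, and it closes the ketene chain.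

What does it cost to reach the saddle point for this ring opening?

No structure was relaxed in a solvent: each number there rests on single points at the gas-phase geometries and is set against the gas phase; energies are electronic, at B3LYP-D3(BJ)/def2-SVP, the barrier counted from the minimum at the reactant end of the path; 0.5 kcal/mol or less counts as about the same. The calculation finds a barrier of 34.6 kcal/mol in the gas phase. The conductor-like model raises the barrier by 2.7 kcal/mol in acetonitrile and raises it by 1.4 kcal/mol in toluene. SMD raises the barrier by 3.9 kcal/mol in acetonitrile and raises it by 2.5 kcal/mol in toluene. For acetonitrile SMD leaves the barrier 1.2 kcal/mol above the conductor-like model's, the larger of the two gaps between the models. By charge is meant the IAO charge. The labelled atoms are the ring atoms O4, C3, C6, C9 and C10 and the carbonyl oxygens O5 and O8: O4-C10 and C10-C3 break, O4-C9 and C3-C6 each rise to a double bond, C6-C9 drops to a single bond, and C10-O5 ends as a triple bond. At the transition state the labelled atoms bear about as much charge, signs aside, as at the reactant end of the path. Of every 100 steps computed alike whose labelled atoms bear about as much charge, signs aside, at the transition state, acetonitrile in the conductor-like model lowers the barrier in 51, leaves it about the same in 33 and raises it in 16: this step is one of the 16 with the higher barrier; in SMD acetonitrile raises this step's barrier.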